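The phenoxy member: `c1ccc(O[C:5](/[CH:6]=[CH:8]\[CH:2]=[CH2:1])=[CH2:3])cc1>>c1ccc(O[C:5]2=[CH:6][CH:8]=[CH:2][CH2:1][CH2:3]2)cc1`

The oxazol-2-yl member: `c1coc([C:5](/[CH:6]=[CH:8]\[CH:2]=[CH2:1])=[CH2:3])n1>>c1coc([C:5]2=[CH:6][CH:8]=[CH:2][CH2:1][CH2:3]2)n1`

As drawn, from left to right, either reaction is a 6 pi electrocyclic ring closure.

Both reactions start from the same carbon skeleton: an open chain of six carbons, running C3, C5, C6, C8, C2, C1, with double bonds at C5-C3, C8-C6 and C1-C2. C3 and C1 are the two methylene ends of the chain. As drawn, C5 and C2 stand on the same side of the C8-C6 double bond. In the phenoxy member and the oxazol-2-yl member alike, those two ends join: C1-C3 forms, and nothing breaks outright. C5-C3, C8-C6 and C1-C2 each drop to a single bond; C6-C5 and C2-C8 each rise to a double bond.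

The one thing changed is the group on C5. The phenoxy member carries a benzene ring tied to C5 through an oxygen atom. The oxazol-2-yl member carries a five-membered ring with one nitrogen and one oxygen, tied to C5 directly through the ring carbon between those two atoms. C5 is no end of the new bond, but it sits next to C3, which is. Each product is a six-membered ring with two double bonds separated by one single bond. In it, C1 and C3 are neighbouring methylene carbons, and the group stays on C5, now double-bonded to C6.

No structure is optimised anew for either level: the geometries are those of B3LYP-D3(BJ)/def2-SVP; all barriers here are electronic energies in the gas phase; either member's barrier starts from the reactant at its lowest located minimum; at 1.0 kcal/mol or less a gap counts as too close to call.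

At M06-2X/def2-TZVP the barrier is 29.5 kcal/mol for the phenoxy member and 26.6 kcal/mol for the oxazol-2-yl member; between the two lies a gap of 2.9 kcal/mol, the oxazol-2-yl member being the lower.

At ωB97M-V/def2-TZVP the calculation gives 29.3 kcal/mol for the phenoxy member and 26.7 kcal/mol for the oxazol-2-yl member: the two lie 2.6 kcal/mol apart, and the oxazol-2-yl member has the lower barrier.

Between M06-2X/def2-TZVP and ωB97M-V/def2-TZVP the two barriers move by -0.2 kcal/mol (the phenoxy member) and +0.1 kcal/mol (the oxazol-2-yl member); the oxazol-2-yl member's barrier less the phenoxy member's makes a gap of -2.9 kcal/mol before the change and of -2.6 kcal/mol after, a move of 0.3 kcal/mol.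

Taking the counted pairs of the class together, 108 pairs of 88 reactions, the sizes of the moves have these medians: 0.2 kcal/mol for a barrier, 0.3 kcal/mol for a gap; for eight of ten gaps the move is 0.4 kcal/mol or less; among the 64 pairs with a called gap at M06-2X/def2-TZVP the order is the same at ωB97M-V/def2-TZVP for 50, the other way round for none and too close to call for 14; this pair is among those counted.

Turning to a further pair of the class, carry the gap over from M06-2X/def2-TZVP to ωB97M-V/def2-TZVP unchanged and allow 0.4 kcal/mol, which covers eight cases of ten; a barrier by itself moves by 0.2 kcal/mol in the median, no further than a gap (0.3 kcal/mol); none of these numbers says how accurate either level is.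

For this pair the gap's move is 0.3 kcal/mol: within the 0.4 kcal/mol that covers eight cases of ten; the pair's order holds: the oxazol-2-yl member has the lower barrier at M06-2X/def2-TZVP and at ωB97M-V/def2-TZVP.

How often such an estimate holds was counted on some computed cases of the class; for further cases it may hold less often.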